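Here is the drawing on our board: `FC(F)(F)[C:5]1=[CH:4]CCCC1.C[C:8](=[O:2])[O:7][OH:1]>>FC(F)(F)[C@@:5]12CCCC[C@@H:4]1[O:1]2.C[C:8]([OH:2])=[O:7]`. The forecaster thought at once of O1 going over to both alkene carbons in a single move. The step drawn here, read from left to right, is an epoxidation of an alkene by a peracid (the Prilezhaev reaction). Partner A is `FC(F)(F)[C:5]1=[CH:4]CCCC1`, which bears C4 and C5, and partner B is `C[C:8](=[O:2])[O:7][OH:1]`, which bears O1, O2, H1, O7 and C8.

Let us read the drawing slowly before we touch any energy. The ring of partner A has six members. The trifluoromethyl group stands on C5, and C4 bears one hydrogen. Three bonds form, namely C5-O1, C4-O1 and H1-O2, and two break, namely O1-O7 and O1-H1. In partner B, C8-O2 drops to a single bond and O7-C8 rises to a double bond. In partner A, C5-C4 drops to a single bond.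

How high should the climb be, seen from the structures alone? The forecaster reasoned that the trifluoromethyl group would deplete the double bond and raise the barrier. It thought that the two ring methylenes beside the double bond would give some density back. The forecaster concluded that the alkene would be deactivated but feasible. It also reasoned that a free energy counted from two separate molecules would carry an entropic penalty on top of the electronic one. The forecaster inferred its figure for the barrier from that balance.

And what about the geometry at the top of the climb? The forecaster pictured the peroxide bond O1-O7 as stretched but not yet broken. It expected the hydrogen transfer to trail the oxygen transfer. The forecaster thought that H1 would stay on O1 and make only a contact with O2. The forecaster concluded that the transition state would be central because it judged the making and breaking of bonds to be balanced.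

Now we open the calculation. Unless something else is named, barriers are counted from the separated molecules and given in free energy (harmonic, 1 M), in the gas phase, at ωB97M-V/def2-TZVP//B3LYP-D3(BJ)/def2-SVP. We start with the electronic climb and ask what each partner pays for it. The electronic distortion energy of partner B at B3LYP-D3(BJ)/def2-SVP in the gas phase, 30.5 kcal/mol, is larger than that of partner A, 2.5 kcal/mol. The 2.5 kcal/mol of electronic energy to distort partner A, the 30.5 kcal/mol of electronic energy to distort partner B and the electronic interaction energy of -20.2 kcal/mol between them add up to the barrier of 12.8 kcal/mol in electronic energy above the separated molecules at B3LYP-D3(BJ)/def2-SVP in the gas phase. Now we put the free energy on the board, where the climb comes out as a 34.1 kcal/mol barrier in free energy (harmonic, 1 M) above the separated molecules at ωB97M-V/def2-TZVP//B3LYP-D3(BJ)/def2-SVP in the gas phase. The blind forecast of 30.0 kcal/mol for the barrier in free energy (harmonic, 1 M) above the separated molecules at ωB97M-V/def2-TZVP//B3LYP-D3(BJ)/def2-SVP in the gas phase turned out 4.1 kcal/mol too low. Across the whole step the calculation puts a -48.5 kcal/mol reaction energy in free energy (harmonic, 1 M) between the separate, relaxed molecules of the two sides at ωB97M-V/def2-TZVP//B3LYP-D3(BJ)/def2-SVP in the gas phase.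

What kind of path joins these two ends? The path runs in one stage, and the transition state has a single imaginary frequency of 439i cm-1.

Electrons come next, and for those we need our definitions. By bond order is meant the Wiberg bond order in the IAO basis, by charge the IAO charge, at B3LYP-D3(BJ)/def2-SVP. Does charge cross between the two molecules? Partner A has given up 0.35 e of charge at the transition state, and partner B has taken up 0.35 e of charge at the transition state. Where do we see it on the atoms? O7 has -0.15 e on O7 at the reactant end of the path, and then -0.35 e on O7 at the transition state. C5 has -0.07 e on C5 at the reactant end of the path, and then 0.07 e on C5 at the transition state.

Now the lengths around the migrating hydrogen. The optimised structure has O1-H1 measuring 1.03 Å and H1-O2 measuring 1.55 Å. The forecast of 1.65 Å for H1-O2 turned out 0.10 Å too long, which counts as a hit. We go on to the peroxide link. Along it we pass from O1-O7 measuring 1.43 Å at the reactant end of the path to O1-O7 measuring 1.87 Å at the transition state. The forecast of 1.88 Å for O1-O7 turned out 0.01 Å too long, which counts as a hit. For the two new carbon-oxygen bonds, C4-O1 at the transition state, 2.13 Å, is longer than C5-O1, 1.95 Å. The bond order of C4-O1 at the transition state, 0.29, is smaller than that of C5-O1, 0.35.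

We can also watch the motion itself in the imaginary mode. There, C5-O1 makes up 34% of the stretching of the several forming and breaking bonds in the imaginary mode, and O1-O7 makes up 33% of the stretching of the several forming and breaking bonds in the imaginary mode. We turn to the migrating hydrogen. O1-H1 makes up 1% of the stretching of the several forming and breaking bonds in the imaginary mode.

How far has each bond come by the top? The bond order of O1-O7 at the transition state, 0.48, is smaller than that of O1-H1, 0.67. O1-O7 has made 51% of its change in bond order at the transition state, and C5-O1 has made 39% of its change in bond order. C4-O1 has made 32% of its change in bond order, and H1-O2 has made 16% of its change in bond order. The hydrogen pair needs one more line on the board. Along the path H1-O2 and O1-H1 change together, and along the path O1-O7 changes before H1-O2. The several forming and breaking bonds have made 31% of their change in bond order on average at the transition state. The blind forecast that the transition state would be central does not hold: this is an early transition state.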